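Start with the groups on the reactant, `CC(=O)[C@@]1(C)C[C@:7]2(C)[N:5]=[N:9][C@H:4]1[N:3]=[N:6]2`. C7 carries a methyl group and has a methylene neighbour. C4 carries a single hydrogen, and its carbon neighbour is quaternary, with a methyl group and an acetyl group on it. The whole step, labelled: `CC(=O)[C@@]1(C)C[C@:7]2(C)[N:5]=[N:9][C@H:4]1[N:3]=[N:6]2>>CC(=O)[C@@]1(C)C[C:7](C)=[N:5][N:9]=[CH:4]1.[N:3]#[N:6]`. As drawn, from left to right, this step is a retro-Diels-Alder loss of dinitrogen from the bicyclic adduct of an azine and an alkene. The reactant is a bicycle with C7 and C4 as its bridgeheads and three bridges of two atoms each between them: one holds N5 and N9, one holds N3 and N6, one holds the quaternary carbon and the methylene. Both nitrogen bridges are drawn as azo units, each with a nitrogen-nitrogen double bond. Two bonds break: C7-N6 and N3-C4. That takes the bridge of N3 and N6 out whole as dinitrogen, and N6-N3 rises to a triple bond. In the other nitrogen bridge, N9-N5 drops to a single bond. C7-N5 rises to a double bond and C4-N9 rises to a double bond, which leaves a six-membered monocycle with an azine unit running from C7 through N5 and N9 to C4. Gas phase, electronic energies, barriers from the reactant at its lowest located minimum; the geometries come from B3LYP-D3(BJ)/def2-SVP. From B3LYP-D3(BJ)/def2-SVP to ωB97M-V/def2-TZVP this step's barrier goes from 9.8 kcal/mol to 12.6 kcal/mol: by +2.8 kcal/mol. Eight of ten of the 376 steps of its class computed alike show a move between +2.8 kcal/mol and +3.8 kcal/mol, with a median of +3.3 kcal/mol: this step lies at the lower edge of that span. Take the barrier at B3LYP-D3(BJ)/def2-SVP of a next step computed alike and add the median of its class; the barrier at ωB97M-V/def2-TZVP should lie within 0.5 kcal/mol of that: in the class itself that held for eight of ten or more of the steps. This step's own barriers, 9.8 kcal/mol at B3LYP-D3(BJ)/def2-SVP and 12.6 kcal/mol at ωB97M-V/def2-TZVP, differ by 2.8 kcal/mol; the class's median added gives a sum of 13.1 kcal/mol, 0.5 kcal/mol away: within the allowance. This step is one of the 376 steps counted.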